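Which bonds have to be made and broken in `C[C:5](=[S:9])[O:6][c:4]1ccc(C2CCC2)cc1>>C[C:5]([S:9][c:4]1ccc(C2CCC2)cc1)=[O:6]`? You can read it off the two sides: C4-S9 forms and C4-O6 breaks.

As drawn, from left to right, this step is a 1,3 shift of an aryl group from oxygen to sulfur in O-aryl thiono compounds.

Now look at the atoms around them. C5 carries a methyl group and is bonded to both O6 and S9, on the left and on the right alike. On the left, C4 sits on O6; on the right, it sits on S9. What else changes in the drawing? O6-C5 rises to a double bond and C5-S9 drops to a single bond. The four-membered carbon ring opposite C4 on the benzene ring is drawn alike on both sides.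

Where does the calculation come in? The saddle point and the minima on both sides were optimised at B3LYP-D3(BJ)/def2-SVP. Every other level you meet here is a single point on those geometries. That leaves you with open questions. How high is the barrier at each level? How far does that number differ from one level to another? And what of the reaction energy? One convention comes into play now: unless something else is named, an energy here is an electronic energy at B3LYP-D3(BJ)/def2-SVP in the gas phase and a barrier is counted from the reactant at its lowest located minimum.

Take the shifts in turn, one functional after another, and inside a functional one basis set after another. Going from B3LYP-D3(BJ)/def2-SVP to M06-2X/6-311+G(d,p)//B3LYP-D3(BJ)/def2-SVP, in electronic energy in the gas phase, raises the barrier, counted from the reactant at its lowest located minimum, by 4.4 kcal/mol. Next in line, going from B3LYP-D3(BJ)/def2-SVP to M06-2X/def2-TZVP//B3LYP-D3(BJ)/def2-SVP, in electronic energy in the gas phase, raises the barrier, counted from the reactant at its lowest located minimum, by 4.9 kcal/mol. Now a new functional: going from B3LYP-D3(BJ)/def2-SVP to PBE0-D3(BJ)/def2-TZVP//B3LYP-D3(BJ)/def2-SVP, in electronic energy in the gas phase, moves the barrier, counted from the reactant at its lowest located minimum, by 0.9 kcal/mol: the two values count as about the same. And the last of the four, going from B3LYP-D3(BJ)/def2-SVP to ωB97X-D/def2-SVP//B3LYP-D3(BJ)/def2-SVP, in electronic energy in the gas phase, raises the barrier, counted from the reactant at its lowest located minimum, by 4.5 kcal/mol.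

What are the barriers themselves, in that same order, with the geometry's own level at the head? With the saddle point and the minima on both sides kept as optimised at B3LYP-D3(BJ)/def2-SVP, the barrier in electronic energy above the reactant at its lowest located minimum in the gas phase comes to 42.3 kcal/mol at B3LYP-D3(BJ)/def2-SVP, 46.7 kcal/mol at M06-2X/6-311+G(d,p), 47.2 kcal/mol at M06-2X/def2-TZVP, 43.4 kcal/mol at PBE0-D3(BJ)/def2-SVP, 41.4 kcal/mol at PBE0-D3(BJ)/def2-TZVP and 46.8 kcal/mol at ωB97X-D/def2-SVP.

Now the reaction energies, in the same order of levels. Where does the product stand against the reactant? The geometry's own level brings a reaction energy that comes to -11.1 kcal/mol between the reactant and the product, each at its lowest located minimum, in electronic energy at B3LYP-D3(BJ)/def2-SVP in the gas phase. The next single point brings a reaction energy that comes to -10.9 kcal/mol between the reactant and the product, each at its lowest located minimum, in electronic energy at M06-2X/6-311+G(d,p)//B3LYP-D3(BJ)/def2-SVP in the gas phase. After it you find a reaction energy that comes to -11.0 kcal/mol between the reactant and the product, each at its lowest located minimum, in electronic energy at M06-2X/def2-TZVP//B3LYP-D3(BJ)/def2-SVP in the gas phase. Then comes a reaction energy that comes to -11.3 kcal/mol between the reactant and the product, each at its lowest located minimum, in electronic energy at PBE0-D3(BJ)/def2-SVP//B3LYP-D3(BJ)/def2-SVP in the gas phase. The next entry is a reaction energy that comes to -13.5 kcal/mol between the reactant and the product, each at its lowest located minimum, in electronic energy at PBE0-D3(BJ)/def2-TZVP//B3LYP-D3(BJ)/def2-SVP in the gas phase. Closing the series, you have a reaction energy that comes to -10.4 kcal/mol between the reactant and the product, each at its lowest located minimum, in electronic energy at ωB97X-D/def2-SVP//B3LYP-D3(BJ)/def2-SVP in the gas phase.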